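A: In `CC(C)(C)[C:9]([SiH2:2]C)=[O:7]>>CC(C)(C)[C:9][O:7][SiH2:2]C` the bond Si2-O7 forms and Si2-C9 breaks, and C9-O7 drops to a single bond.

B: What stays in place around those atoms?

A: On the left, C9 carries the tert-butyl group, Si2 and O7, and Si2 carries a methyl group and two hydrogens. On the right, Si2 keeps that methyl group and those hydrogens and is bonded to O7, while C9 is bonded to two atoms, O7 and the quaternary carbon of the tert-butyl group.

B: Give the step its name.

A: The step drawn here, read from left to right, is a 1,2-shift of silicon from carbon to oxygen in an acylsilane.

B: Silicon travels from C9 to O7, then. What is open?

A: How high does the saddle point stand? Where does the product lie? And how far do those two numbers differ from level to level?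

B: Where do the structures come from?

A: The saddle point and the minima on both sides were optimised at B3LYP-D3(BJ)/def2-SVP in gas phase. Every other level here is a single point on those geometries.

B: Start with the level of the optimisation itself.

A: What follows is electronic energy at B3LYP-D3(BJ)/def2-SVP in the gas phase, with each barrier counted from the reactant at its lowest located minimum, wherever nothing else is named. The step faces a barrier that comes to 38.1 kcal/mol in electronic energy above the reactant at its lowest located minimum at B3LYP-D3(BJ)/def2-SVP in the gas phase. Its two ends are set apart by a reaction energy of 35.2 kcal/mol in electronic energy between the reactant and the product, each at its lowest located minimum at B3LYP-D3(BJ)/def2-SVP in the gas phase.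

B: Now hold the functional and change the basis set alone. What does that single point give?

A: The saddle point stands at a barrier that comes to 34.1 kcal/mol in electronic energy above the reactant at its lowest located minimum at B3LYP-D3(BJ)/def2-TZVP//B3LYP-D3(BJ)/def2-SVP in the gas phase. For the two ends, the calculation has a reaction energy of 31.1 kcal/mol in electronic energy between the reactant and the product, each at its lowest located minimum at B3LYP-D3(BJ)/def2-TZVP//B3LYP-D3(BJ)/def2-SVP in the gas phase. From B3LYP-D3(BJ)/def2-SVP to B3LYP-D3(BJ)/def2-TZVP//B3LYP-D3(BJ)/def2-SVP the barrier, counted from the reactant at its lowest located minimum, falls by 4.0 kcal/mol; both barriers are in electronic energy in the gas phase.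

B: Next, a different functional on a basis set different again. What comes out for the same structures?

A: This single point shows a barrier that comes to 33.3 kcal/mol in electronic energy above the reactant at its lowest located minimum at M06-2X/6-31G(d)//B3LYP-D3(BJ)/def2-SVP in the gas phase. Between the two ends it shows a reaction energy of 31.4 kcal/mol in electronic energy between the reactant and the product, each at its lowest located minimum at M06-2X/6-31G(d)//B3LYP-D3(BJ)/def2-SVP in the gas phase. From B3LYP-D3(BJ)/def2-SVP to M06-2X/6-31G(d)//B3LYP-D3(BJ)/def2-SVP the barrier, counted from the reactant at its lowest located minimum, falls by 4.8 kcal/mol; both barriers are in electronic energy in the gas phase.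

B: Keep that second functional and give it the basis set of the first single point. Where does the saddle point stand then?

A: It stands at a barrier that comes to 30.8 kcal/mol in electronic energy above the reactant at its lowest located minimum at M06-2X/def2-TZVP//B3LYP-D3(BJ)/def2-SVP in the gas phase. The two ends come out with a reaction energy of 27.6 kcal/mol in electronic energy between the reactant and the product, each at its lowest located minimum at M06-2X/def2-TZVP//B3LYP-D3(BJ)/def2-SVP in the gas phase. From B3LYP-D3(BJ)/def2-SVP to M06-2X/def2-TZVP//B3LYP-D3(BJ)/def2-SVP the barrier, counted from the reactant at its lowest located minimum, falls by 7.3 kcal/mol; both barriers are in electronic energy in the gas phase.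

B: One functional remains, on that same basis set. What are its two numbers?

A: The step has a barrier that comes to 30.7 kcal/mol in electronic energy above the reactant at its lowest located minimum at ωB97M-V/def2-TZVP//B3LYP-D3(BJ)/def2-SVP in the gas phase. Its two ends carry a reaction energy of 28.2 kcal/mol in electronic energy between the reactant and the product, each at its lowest located minimum at ωB97M-V/def2-TZVP//B3LYP-D3(BJ)/def2-SVP in the gas phase. From B3LYP-D3(BJ)/def2-SVP to ωB97M-V/def2-TZVP//B3LYP-D3(BJ)/def2-SVP the barrier, counted from the reactant at its lowest located minimum, falls by 7.4 kcal/mol; both barriers are in electronic energy in the gas phase.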